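The reactant `CO[C:2](=O)[C@:5]1(C)[CH:4]=[CH:1][C:8](OC)=[CH:3]1` is a five-membered carbon ring with one saturated carbon, C5. That carbon carries two groups, a methyl group and the ester group, and the ester group is bonded to it through its carbonyl carbon, C2. The ring neighbours of C5 are C3 and C4. C3 is doubly bonded to C8, the ring carbon that bears the methoxy group, and C4 is doubly bonded to C1, which bears only hydrogen. C8 thus lies one bond from C3 and two bonds from C4.

Two paths leave this structure, and both move the ester group from C5 to a ring neighbour. In both, the C2-C5 bond breaks. The shift towards the group takes C2 to C3, and the C2-C3 bond forms. Drawn with its labels, this shift is `CO[C:2](=O)[C@:5]1(C)[CH:4]=[CH:1][C:8](OC)=[CH:3]1>>CO[C:2](=O)[C@@H:3]1[C:5](C)=[CH:4][CH:1]=[C:8]1OC`. C5-C4 rises to a double bond and C8-C1 rises to a double bond, while C3-C8 drops to a single bond and C1-C4 drops to a single bond. The shift to the remote carbon takes C2 to C4, and the C2-C4 bond forms. Drawn in the same way, it is `CO[C:2](=O)[C@:5]1(C)[CH:4]=[CH:1][C:8](OC)=[CH:3]1>>CO[C:2](=O)[C@H:4]1[C:5](C)=[CH:3][C:8](OC)=[CH:1]1`. Here C5-C3 and C1-C8 each rise to a double bond, while C4-C1 and C8-C3 each drop to a single bond. Each path ends at its own product: `CO[C:2](=O)[C@@H:3]1[C:5](C)=[CH:4][CH:1]=[C:8]1OC` for the shift towards the group, `CO[C:2](=O)[C@@H:4]1[CH:1]=[C:8](OC)[CH:3]=[C:5]1C` for the shift to the remote carbon. In the product of the shift towards the group, the ester group stands on the carbon next to C8.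

From these structures the forecaster reasoned that the carbonyl carbon would draw electron density from the ring in a bridged transition state. It reasoned that the five ring carbons would take on pentadienyl character, with weight on the two ends and the centre of the chain. On the remote shift the chain should run C5, C3, C8, C1, C4, and that would put C8 with its methoxy group at the centre. The forecaster argued that the oxygen could feed in electron density at exactly that position. On the shift towards the group the chain should run C5, C4, C1, C8, C3, and C8 would fall on a nodal position. The forecaster thought that the methoxy group could do little there, and it reasoned that C2 would arrive at C3 right beside that group. The forecaster expected that the shift to the remote carbon would have the lower barrier, and it guessed a size for the gap.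

Read every energy as electronic energy at ωB97M-V/def2-TZVP on geometries from B3LYP-D3(BJ)/def2-SVP in the gas phase unless the sentence names something else, and every barrier as measured from the reactant at its lowest located minimum. For the two barriers, the blind forecast that the shift to the remote carbon path would have the lower barrier holds: the barrier in electronic energy above the reactant at its lowest located minimum at ωB97M-V/def2-TZVP//B3LYP-D3(BJ)/def2-SVP in the gas phase on the shift to the remote carbon path, 32.7 kcal/mol, is lower than that on the shift towards the group path, 34.2 kcal/mol. The blind forecast of 3.0 kcal/mol for the gap by which the shift to the remote carbon path would lie below the other, both barriers taken in electronic energy above the reactant at its lowest located minimum at ωB97M-V/def2-TZVP//B3LYP-D3(BJ)/def2-SVP in the gas phase, came out 1.5 kcal/mol too large, which counts as a hit.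

In the calculation, the barrier in electronic energy above the reactant at its lowest located minimum at ωB97M-V/def2-TZVP//B3LYP-D3(BJ)/def2-SVP in the gas phase of the shift towards the group path lies 1.5 kcal/mol above that of the shift to the remote carbon path. The shift to the remote carbon path is favoured over the shift towards the group path, of the paths computed. The calculation also finds that the barrier in electronic energy above the reactant at its lowest located minimum at B3LYP-D3(BJ)/def2-SVP in the gas phase on the shift towards the group path, 30.8 kcal/mol, is higher than that on the shift to the remote carbon path, 29.7 kcal/mol. On the product side, the reaction energy in electronic energy between the reactant and the product, each at its lowest located minimum at ωB97M-V/def2-TZVP//B3LYP-D3(BJ)/def2-SVP in the gas phase on the shift to the remote carbon path, -3.4 kcal/mol, is lower than that on the shift towards the group path, -1.7 kcal/mol.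

The next question is how the two transition states are built around C2. By bond order is meant the Wiberg bond order in the IAO basis, by charge the IAO charge, at B3LYP-D3(BJ)/def2-SVP. The transition state is central in both paths. The saddle point of the shift towards the group shows 1.82 Å for C2-C3 and 1.81 Å for C2-C5 at the transition state of the shift towards the group path. C2-C3 and C2-C5 are about equally far along at the transition state of the shift towards the group path. On the shift to the remote carbon, C2-C4 at the transition state of the shift to the remote carbon path, 1.92 Å, and C2-C5, 1.90 Å, are about the same. At the migrating carbon, the charge on C2 at the transition state of the shift to the remote carbon path, 0.50 e, and that at the transition state of the shift towards the group path, 0.51 e, are about the same. The atoms that receive C2 show a charge of -0.19 e on C3 at the transition state of the shift towards the group path and a charge of -0.14 e on C4 at the transition state of the shift to the remote carbon path. Across the pair, C2-C5 at the transition state of the shift towards the group path, 1.81 Å, is shorter than that bond at the transition state of the shift to the remote carbon path, 1.90 Å.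

In this pair, how does the barrier go with the C2-C5 distance at the transition state?

In this pair the lower barrier in electronic energy above the reactant at its lowest located minimum at ωB97M-V/def2-TZVP//B3LYP-D3(BJ)/def2-SVP in the gas phase goes with the longer C2-C5 distance at the transition state.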